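Which bonds are lost, which change their order, and what stands at the reacting atoms in the step `N#Cc1ccc([C:7]2=[C:2](Cl)[C@H:5]3CC[C@@H:4]2[C:1]3=[O:9])cc1>>N#Cc1ccc([C:7]2=[CH:4]CC[CH:5]=[C:2]2Cl)cc1.[C-:1]#[O+:9]`? The reactant is a bicyclic ketone with chlorine on C2 and a para-cyanophenyl group on C7; these two carbons share a double bond, and C2 stands next to C5 while C7 stands next to C4. As drawn, from left to right, this step is a cheletropic loss of carbon monoxide from a cyclic ketone to a diene.

C5 and C4 are the two bridgehead carbons of the reactant, each bearing one hydrogen and each drawn as a stereocentre. Three bridges link them: the carbonyl carbon C1 alone, the pair C2 and C7, and a pair of methylene groups. C1 carries O9 and no hydrogen, and its only carbon partners are C5 and C4. Two bonds break, C5-C1 and C4-C1. No pair of atoms gets a bond that it lacked in the reactant. The product side holds two molecules. One is carbon monoxide, made of C1 and O9 alone, with C1-O9 drawn as a triple bond, a negative formal charge on C1 and a positive one on O9. The other is the diene, a six-membered ring. In it, C5-C2 rises to a double bond and C7-C4 rises to a double bond, while C2-C7 drops to a single bond. Neither C5 nor C4 is a stereocentre in the drawing of the diene.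

The comparison is of electronic energies in the gas phase; by reaction energy is meant the difference between the separate, relaxed molecules of the two sides; both levels are run on one set of geometries, from B3LYP-D3(BJ)/def2-SVP. This step's reaction energy reads 9.1 kcal/mol at B3LYP/def2-SVP and 13.3 kcal/mol at B3LYP-D3(BJ)/def2-SVP: the reaction energy shifts by +4.2 kcal/mol. Over 454 counted steps of this class, shifts run from +2.7 kcal/mol to +4.2 kcal/mol in eight cases of ten, with a median of +3.7 kcal/mol; this step, one of those counted, lies at the upper end of that span. For a further step in this class, the class's rule gives that step's reaction energy at B3LYP-D3(BJ)/def2-SVP as the one at B3LYP/def2-SVP plus 3.7 kcal/mol; 1.0 kcal/mol is the margin, that span's farthest reach from its median; the margin is on the shift between the two levels alone, not on how accurate either level is. For this step the rule yields 9.1 kcal/mol plus 3.7 kcal/mol, that is 12.8 kcal/mol; the value computed at B3LYP-D3(BJ)/def2-SVP is 13.3 kcal/mol, a gap of 0.5 kcal/mol, inside the margin. On the same geometries the more reliable ωB97M-V/def2-TZVP gives this step a reaction energy of +8.7 kcal/mol.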